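Look at `C[B:2](C)[O:5][CH:4]=[CH2:9].COC(OC)[CH:8]=[O:7]>>COC(OC)[C@H:8]([CH2:9][CH:4]=[O:5])[O:7][B:2](C)C` and read off which groups sit on or next to the reacting atoms.

As drawn, from left to right, this step is an aldol addition of a boron enolate to an aldehyde over a ring of six in which boron passes from the enolate's oxygen to the aldehyde's.

What is the molecule on the far left? It is the enolate `[CH2:9]=[CH:4][O:5][B:2](C)C`: B2 carries two methyl groups and O5, and O5 is joined to C4 of a vinyl unit. C4 bears one hydrogen, and C9, at the end of that unit, is a methylene carbon. What is its partner? It is the aldehyde `COC([CH:8]=[O:7])OC`: C8 carries one hydrogen, a double bond to O7, and a neighbouring carbon with two methoxy groups on it. And the right-hand side? You find one molecule, `COC(OC)[C@H:8]([CH2:9][CH:4]=[O:5])[O:7][B:2](C)C`. In it C8 is a stereocentre as drawn, with four different partners: hydrogen, O7, C9 and the carbon with the two methoxy groups. O7 bears the dimethylboryl group, and C4, with its hydrogen and O5, is the carbon of a new aldehyde group, tied to C8 through the methylene carbon C9. Which bonds are new? C9-C8 forms, joining the two carbon chains, and B2-O7 forms. Which bond is gone? O5-B2 breaks. In the same step, C4-O5 rises to a double bond, while C9-C4 and O7-C8 each drop to a single bond.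

The two levels differ in how the energy is computed, not in the structures: the geometries are those of B3LYP-D3(BJ)/def2-SVP; reaction energies are differences between the separate, relaxed molecules of the two sides; all energies are electronic energies in the gas phase.

This step's reaction energy reads -26.9 kcal/mol at B3LYP/def2-SVP and -33.8 kcal/mol at B3LYP-D3(BJ)/def2-SVP, a shift of -6.9 kcal/mol.

Within the class, over 70 counted steps, the median shift is -5.9 kcal/mol and eight of ten fall between -7.6 kcal/mol and -2.6 kcal/mol; this step, one of those counted, lies inside that span.

For a further step of this class, the class's rule gives that step's reaction energy at B3LYP-D3(BJ)/def2-SVP as the one at B3LYP/def2-SVP less 5.9 kcal/mol, allowing 3.3 kcal/mol, as far as that span reaches from the median; that margin is on the change of level alone; in this class the margin exceeds half of the median shift (3.3 kcal/mol against 5.9 kcal/mol): eight of ten counted steps shift the same way, by anything from -7.6 kcal/mol to -2.6 kcal/mol, so the rule gives the direction rather than the size.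

Applied to this step, the rule turns -26.9 kcal/mol into -32.8 kcal/mol (less 5.9 kcal/mol), where B3LYP-D3(BJ)/def2-SVP gives -33.8 kcal/mol; the difference, 1.0 kcal/mol, is inside the margin; without the median shift the two values lie 6.9 kcal/mol apart.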